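Question: for the step `O=[N+]([O-])/[CH:6]=[CH:7]/[CH:2]=[CH2:8].Fc1ccc(C[CH:9]=[O:3])cc1>>O=[N+]([O-])[C@@H:6]1[CH:7]=[CH:2][CH2:8][C@H:9](Cc2ccc(F)cc2)[O:3]1`, what becomes of the barrier and the reaction energy when the same optimised structures are taken to other levels of theory?

Two new bonds have to be made, C8-C9 and C6-O3. C9-O3 drops to a single bond, C7-C6 drops to a single bond and C8-C2 drops to a single bond, while C2-C7 rises to a double bond. The step drawn here, read from left to right, is a hetero-Diels-Alder reaction of a diene with a heterodienophile.

The nitro group stands on C6, at one end of the carbon chain C6, C7, C2, C8, and C8 is the methylene end. C9 carries the oxygen O3 and the fluorobenzyl group. C8 joins C9 and C6 joins O3, so a ring closes: six atoms in the drawn product, namely O3, C6, C7, C2, C8 and C9.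

At the saddle point the reacting atoms form a ring of six atoms, and the shape is endo. That saddle point and the minima on both sides were optimised at B3LYP-D3(BJ)/def2-SVP in gas phase, and every other level is a single point on those geometries. What does each of the other levels do to the barrier? And what reaction energy does each level give? What follows is electronic energy at B3LYP-D3(BJ)/def2-SVP in the gas phase, with each barrier counted from the separated molecules, wherever nothing else is named.

The levels are taken one functional after another, and within one name one basis set after another. Start at the head of that order: set against B3LYP-D3(BJ)/def2-SVP, B3LYP/6-31G(d)//B3LYP-D3(BJ)/def2-SVP raises the barrier, counted from the separated molecules, by 12.6 kcal/mol; both barriers are in electronic energy in the gas phase. Next in line, set against B3LYP-D3(BJ)/def2-SVP, B3LYP-D3(BJ)/def2-TZVP//B3LYP-D3(BJ)/def2-SVP raises the barrier, counted from the separated molecules, by 6.0 kcal/mol; both barriers are in electronic energy in the gas phase. The third name brings a new pair of letters into the level. With it, set against B3LYP-D3(BJ)/def2-SVP, PBE0-D3(BJ)/def2-TZVP//B3LYP-D3(BJ)/def2-SVP raises the barrier, counted from the separated molecules, by 2.8 kcal/mol; both barriers are in electronic energy in the gas phase. Two single points remain, and they share one name with two different basis sets. For the first of them, set against B3LYP-D3(BJ)/def2-SVP, M06-2X/6-31G(d)//B3LYP-D3(BJ)/def2-SVP raises the barrier, counted from the separated molecules, by 2.6 kcal/mol; both barriers are in electronic energy in the gas phase. For the second, set against B3LYP-D3(BJ)/def2-SVP, M06-2X/6-311+G(d,p)//B3LYP-D3(BJ)/def2-SVP raises the barrier, counted from the separated molecules, by 5.1 kcal/mol; both barriers are in electronic energy in the gas phase.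

Now the barriers themselves, in the same order. The reference point of all these shifts is a barrier that comes to 18.7 kcal/mol above the separated molecules, in electronic energy at B3LYP-D3(BJ)/def2-SVP in the gas phase. The head of the order has a barrier that comes to 31.3 kcal/mol above the separated molecules, in electronic energy at B3LYP/6-31G(d)//B3LYP-D3(BJ)/def2-SVP in the gas phase. Next the step shows a barrier that comes to 24.7 kcal/mol above the separated molecules, in electronic energy at B3LYP-D3(BJ)/def2-TZVP//B3LYP-D3(BJ)/def2-SVP in the gas phase. The third name carries a barrier that comes to 21.5 kcal/mol above the separated molecules, in electronic energy at PBE0-D3(BJ)/def2-TZVP//B3LYP-D3(BJ)/def2-SVP in the gas phase. The last two single points hold a barrier that comes to 21.3 kcal/mol above the separated molecules, in electronic energy at M06-2X/6-31G(d)//B3LYP-D3(BJ)/def2-SVP in the gas phase and then a barrier that comes to 23.8 kcal/mol above the separated molecules, in electronic energy at M06-2X/6-311+G(d,p)//B3LYP-D3(BJ)/def2-SVP in the gas phase.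

The second question concerns the two ends of the path, the separate reactants and the relaxed product. In the calculation, the geometry's own level yields a -29.3 kcal/mol reaction energy between the separate, relaxed molecules of the two sides, in electronic energy at B3LYP-D3(BJ)/def2-SVP in the gas phase. The same structures carry a -19.6 kcal/mol reaction energy between the separate, relaxed molecules of the two sides, in electronic energy at B3LYP/6-31G(d)//B3LYP-D3(BJ)/def2-SVP in the gas phase. Next stands a -20.8 kcal/mol reaction energy between the separate, relaxed molecules of the two sides, in electronic energy at B3LYP-D3(BJ)/def2-TZVP//B3LYP-D3(BJ)/def2-SVP in the gas phase. The third name carries a -30.9 kcal/mol reaction energy between the separate, relaxed molecules of the two sides, in electronic energy at PBE0-D3(BJ)/def2-TZVP//B3LYP-D3(BJ)/def2-SVP in the gas phase. The order closes with a -36.2 kcal/mol reaction energy between the separate, relaxed molecules of the two sides, in electronic energy at M06-2X/6-31G(d)//B3LYP-D3(BJ)/def2-SVP in the gas phase and then a -31.5 kcal/mol reaction energy between the separate, relaxed molecules of the two sides, in electronic energy at M06-2X/6-311+G(d,p)//B3LYP-D3(BJ)/def2-SVP in the gas phase.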